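The problem as set: the cyclopropyl isocyanate `C[C@H]1C[C@@H]1N=C=O` rearranges to the five-membered ring `C[C@H]1CC=NC1=O`, written with labels as `C[C@H:4]1C[C@@H:6]1[N:2]=[C:3]=O>>C[C@H:4]1C[CH:6]=[N:2][C:3]1=O`. For the convention, what follows is electronic energy at B3LYP-D3/TZVP in the gas phase wherever nothing else is named, with each barrier counted from the reactant as the data set optimised it on its own. The saddle point and the energies, at B3LYP-D3/TZVP, come from the RGD1 data set, which assigned the saddle point to this reaction with a trained classifier and reports no path followed from it at a DFT level; ours, on the data set's geometries, are the bond orders and charges, at B3LYP-D3(BJ)/def2-SVP. How high is the barrier, and where does the transition state sit between the two sides?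

The solution begins with the drawn structures. In the reactant C4 carries the methyl group and is a member of the three-membered ring, as is C6. C6 carries the isocyanate nitrogen N2, and N2 is doubly bonded to C3, which is doubly bonded to oxygen. In the product the ring has five members. The bond C6-C4 breaks. The bond C4-C3 forms. The bond C6-N2 rises to a double bond. The bond N2-C3 drops to a single bond. The four reacting atoms C4, C6, N2 and C3 make a ring of four at the saddle point, and C4 changes its partner from C6 to C3.

What would one say from the structures alone? The forecaster reasoned that the small ring provides the push and that its carbon-carbon bond is weak. It reasoned that the nitrogen and the neighbouring double bond could take up the electron density left at C6. The forecaster thought that the methyl group would steady C4 as its old bond loosens, and that C3 would be a willing receiver. The forecaster argued that such a shift is geometrically awkward, so the barrier should lie above ordinary pericyclic values and only slightly below that of an unassisted opening of a cyclopropane. On the geometry, the forecaster pictured the old bond as much stretched and expected the new contact to be the longer of the two.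

Now the height of the barrier. The calculation gives a barrier of 63.8 kcal/mol in electronic energy at B3LYP-D3/TZVP in the gas phase (above the reactant as the data set optimised it on its own). On the barrier: the blind forecast of 42.0 kcal/mol for the barrier in electronic energy at B3LYP-D3/TZVP in the gas phase (above the reactant as the data set optimised it on its own) was 21.8 kcal/mol too low.

Next, the two carbon-carbon distances at the saddle point. The calculation gives 1.98 Å for C4-C3 and 1.94 Å for C6-C4 at the transition state. On the forming bond: the forecast of 2.25 Å for C4-C3 was 0.27 Å too long. On the breaking bond: the forecast of 2.15 Å for C6-C4 was 0.21 Å too long.

How far have the bonds changed? For the terms, by bond order is meant the Wiberg bond order in the IAO basis, by charge the IAO charge, at B3LYP-D3(BJ)/def2-SVP on the data set's geometries. The calculation gives C4-C3 with a bond order of 0.43 at the transition state and C6-C4 with a bond order of 0.40. On the share of change: C4-C3 has made 46% of its change in bond order, and C6-C4 has made 58% of its change in bond order. The two bonds to nitrogen appear as C6-N2 with a bond order of 1.20 and N2-C3 with a bond order of 1.47. On the average, the two forming and breaking bonds have made 52% of their change in bond order on average, and this is a central transition state. The calculation also gives a synchronicity of 0.88 at the transition state.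

Where does the charge sit in the four-membered ring? The calculation puts -0.20 e on C4 at the transition state, 0.18 e on C6 and 0.45 e on C3.

Last, the balance between the two sides. The calculation gives a reaction energy in electronic energy at B3LYP-D3/TZVP in the gas phase (between the molecules of the two sides, each as the data set optimised it on its own) that comes to -11.4 kcal/mol. For the way back it gives a reverse barrier in electronic energy at B3LYP-D3/TZVP in the gas phase (above the product as the data set optimised it on its own) that comes to 75.2 kcal/mol.

The answer: a barrier of 63.8 kcal/mol in electronic energy at B3LYP-D3/TZVP in the gas phase (above the reactant as the data set optimised it on its own); a central transition state.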